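`CC(=O)O[C@:5]1(C)[CH2:2][CH:1]=[N:7]1>>CC(=O)O/[C:5](C)=[N:7]/[CH:1]=[CH2:2]`

`C[C@@:5]1(c2cccc(C#N)c2)[CH2:2][CH:1]=[N:7]1>>C/[C:5](c1cccc(C#N)c1)=[N:7]\[CH:1]=[CH2:2]`

The two reactions drawn here belong to one class: read from left to right, each is a four-electron ring opening of a 1-azetine.

The two structures differ at one position: C5 carries an acetoxy group in the acetoxy member and a 3-cyanophenyl group in the 3-cyanophenyl member. Each reactant is a four-membered ring of C5, C2, C1 and N7. C5 is a quaternary ring carbon that also bears a methyl group and is bonded to N7 and C2; C2 is a methylene carbon; C1 bears one hydrogen and is joined to N7 by the ring's double bond. In the acetoxy member, an oxygen atom links the ester group to C5. In the 3-cyanophenyl member, a benzene ring carbon is bonded directly to C5, and the cyano group stands meta to that link. The ring opens at C2-C5: this one bond breaks and none forms. C2-C1 rises to a double bond, N7-C5 rises to a double bond, and C1-N7 drops to a single bond. The varied group thus stands on C5, an atom of the bond that breaks. Each product is an open chain: C1 and C2 form a vinyl group on N7, and N7 is double-bonded to C5, which retains its methyl group and the varied group.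

Both levels are asked on one set of geometries, optimised at B3LYP-D3(BJ)/def2-SVP; for either member a barrier is the height above the reactant at its lowest located minimum; the numbers compared are electronic energies in the gas phase; two barriers that lie 1.0 kcal/mol or less apart count as too close to call. The barriers at B3LYP/def2-SVP are 28.8 kcal/mol for the acetoxy member and 31.3 kcal/mol for the 3-cyanophenyl member; the acetoxy member's is the lower by 2.5 kcal/mol. At B3LYP-D3(BJ)/def2-SVP the barrier is 28.8 kcal/mol for the acetoxy member and 31.2 kcal/mol for the 3-cyanophenyl member; the acetoxy member's is the lower by 2.4 kcal/mol. The change from B3LYP/def2-SVP to B3LYP-D3(BJ)/def2-SVP moves the acetoxy member's barrier by 0.0 kcal/mol and the 3-cyanophenyl member's by -0.1 kcal/mol; the 3-cyanophenyl member's barrier less the acetoxy member's makes a gap of +2.5 kcal/mol before the change and of +2.4 kcal/mol after, a move of 0.1 kcal/mol. Among 399 counted pairs that 336 reactions of the class form, 0.3 kcal/mol is the median size of a barrier's move and 0.2 kcal/mol that of a gap's; eight of ten gaps move by 0.8 kcal/mol or less; the order that is called at B3LYP/def2-SVP, in 266 pairs, stands at B3LYP-D3(BJ)/def2-SVP in 254, is turned round in none and is too close to call in 12; this pair is among those counted. Should a further pair of this class come up, what the gap is at B3LYP/def2-SVP serves as the estimate at B3LYP-D3(BJ)/def2-SVP, and 0.8 kcal/mol is what eight of ten keep within; a single barrier moves further, though by less than twice as much: 0.3 kcal/mol in the median against 0.2 kcal/mol; the 0.8 kcal/mol comes from the spread of the gaps' moves and holds nothing of the error of either level. Here the gap moves by 0.1 kcal/mol and so lies within the 0.8 kcal/mol that eight of ten keep; the order of the two holds, with the acetoxy member the lower at B3LYP/def2-SVP as at B3LYP-D3(BJ)/def2-SVP.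

How often such an estimate holds was counted on some computed cases of the class; for further cases it may hold less often.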